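On seeing `c1[c:9]([cH:8][c:6](Oc2ccc(cc2)NC(NC(=O)c2ccccc2Cl)=O)cc1)C(NCC=C)=O.[CH3:1]>>c1cccc(c1C(NC(Nc1ccc(O[C:6]2=CC=C[C:9]([C@H:8]2[CH3:1])C(NCC=C)=O)cc1)=O)=O)Cl`, the forecaster thought that the ring would give up its aromatic stabilisation in exchange for a new carbon-carbon sigma bond. The change drawn is an addition of a small carbon radical to a carbon of a six-membered aromatic ring. In the product C9-C8 and C6-C8 drop to single bonds, and C8-C1 forms. The forecaster pictured C8 between the amide-bearing C9 and the aryloxy-bearing C6. It expected a real electronic barrier for a plain benzene ring and then weighed the substituents against that reference. The forecaster reasoned that spin would land largely on C9 and C6, so the amide should delocalise the radical and lower the barrier slightly. The oxygen on C6 should offer stabilisation through its lone pair, but it should also make the ring more electron-rich towards a weakly nucleophilic methyl radical. Two flanking substituents should impose a small cost on attack at C8. The forecaster judged that these effects would nearly cancel and that a small net lowering would remain. It reasoned that bimolecular association would add an entropy penalty to the free energy. The loss of the methyl radical's translation and rotation should be offset only in part by soft new modes. The forecaster concluded that this penalty and a zero-point correction would sit on top of the electronic barrier. It expected an early transition state for a reactive radical, and it expected the forming C8-C1 bond to be long there.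

Both geometries and energies were produced by a neural network potential, OrbMol v2. Energies are gas-phase free energy (1 atm, 298 K, Grimme's treatment of low modes), counted from the separated molecules. The calculation returns a barrier of 17.2 kcal/mol. The blind forecast of 18.5 kcal/mol for the barrier ended up 1.3 kcal/mol too high. For the step as a whole there is a -6.3 kcal/mol reaction energy between the separated, relaxed molecules of the two sides. The path started from one initial conformer.

The geometry comes next. The ring bonds at C8 measure C9-C8 at 1.39 Å at the start of the path and C6-C8 at 1.39 Å at the reactant end. The calculation continues with a C9-C8 distance of 1.41 Å at the transition state and C6-C8 at 1.41 Å in the transition structure. The next pair is C9-C8 at 1.50 Å at the path's end and C6-C8 at 1.50 Å at the path's product end. The new bond appears with C8-C1 of length 1.55 Å at the product end of the path. The same bond also stands with C8-C1 measuring 2.21 Å in the transition state, and the forecast of 2.27 Å for C8-C1 was 0.06 Å too long. The potential was built to copy ωB97M-V/def2-TZVPD. To agree with DFT on similar steps, the energy of the separated reactants was raised by four tenths of a kcal/mol.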